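Which way round does `CCC/C(C)=[S+]/[O-]` add to `C#CC(F)(F)F`, and how high is the barrier each way?

Good question, and we can start with the drawings alone. Take the labelled form of the first partner, `CCC/[C:3](C)=[S+:7]/[O-:6]`. Its carbon C3 carries a propyl group and a methyl group, and a double bond joins it to S7. S7 bears the formal positive charge, and the oxygen O6 attached to it bears the formal negative charge. The three atoms C3, S7 and O6 therefore make a chain with a carbon at one end and an oxygen at the other. Now the second partner, `FC(F)(F)[C:2]#[CH:4]`. Its triple bond runs between C2 and C4. C2 carries the trifluoromethyl group, and C4 is the terminal carbon with its single hydrogen.

Each end of the chain has to find one end of the triple bond, and there are two ways to pair them. On the path named substituted carbon at oxygen, C3-C4 forms and O6-C2 forms, giving `CCC[C@@:3]1(C)[CH:4]=[C:2](C(F)(F)F)[O:6][S:7]1`. On the path named substituted carbon at carbon, C3-C2 forms and O6-C4 forms, giving `CCC[C@@:3]1(C)[S:7][O:6][CH:4]=[C:2]1C(F)(F)F`. Either way two bonds form, C3-S7 drops to a single bond, and the triple bond between the two alkyne carbons drops to a double bond. In both transition states the reacting atoms form a ring of five atoms.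

Here is what a forecaster expected from the structures alone. The forecaster reasoned that the acceptor orbital of the alkyne would sit mainly on C4. It thought that O6 would prefer C4 on orbital grounds. That pairing would also place the new quaternary C3 right beside C2 and its trifluoromethyl group. The forecaster argued that the groups on those two carbons would be forced eclipsed across the forming bond. The forecaster judged that this penalty should outweigh the orbital bias. It expected the orbital bias to keep the margin narrow. The forecaster expected that the substituted carbon at oxygen path would have the lower barrier.

The level is ωB97M-V/def2-TZVP//B3LYP-D3(BJ)/def2-SVP in the gas phase and the energies are given in electronic energy, unless something else is named; a barrier is counted from the separated molecules. The blind forecast that the substituted carbon at oxygen path would have the lower barrier does not hold: the barrier in electronic energy above the separated molecules at ωB97M-V/def2-TZVP//B3LYP-D3(BJ)/def2-SVP in the gas phase on the substituted carbon at oxygen path, 22.1 kcal/mol, is higher than that on the substituted carbon at carbon path, 19.5 kcal/mol. As to the size of the margin, the blind forecast of 2.0 kcal/mol for the gap by which the substituted carbon at oxygen path would lie below the other, both barriers taken in electronic energy above the separated molecules at ωB97M-V/def2-TZVP//B3LYP-D3(BJ)/def2-SVP in the gas phase, came out 4.6 kcal/mol too large.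

Between the two saddle points, the barrier in electronic energy above the separated molecules at ωB97M-V/def2-TZVP//B3LYP-D3(BJ)/def2-SVP in the gas phase of the substituted carbon at carbon path lies 2.6 kcal/mol below that of the substituted carbon at oxygen path. The substituted carbon at carbon path is favoured over the substituted carbon at oxygen path, of the paths computed. The products come next. The reaction energy in electronic energy between the separate, relaxed molecules of the two sides at ωB97M-V/def2-TZVP//B3LYP-D3(BJ)/def2-SVP in the gas phase on the substituted carbon at carbon path, -56.1 kcal/mol, is lower than that on the substituted carbon at oxygen path, -52.7 kcal/mol.

To look inside the transition states we need two terms defined. By bond order is meant the Wiberg bond order in the IAO basis, by charge the IAO charge, at B3LYP-D3(BJ)/def2-SVP. Along the reaction coordinate, the transition state is early in both paths. The two paths are about the same in the mean share of their change in bond order that the two forming bonds have made, the charge on C3, the charge on O6 and the synchronicity, all at the transition state.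

What differs is the charge on the two alkyne carbons. Watch the carbon that meets C3 and the carbon that meets O6 on each path. The carbon meeting C3 shows a charge of -0.22 e on C4 at the transition state of the substituted carbon at oxygen path, and the carbon meeting O6 shows a charge of -0.02 e on C2. With the pairing swapped, the carbon meeting C3 shows a charge of -0.19 e on C2 at the transition state of the substituted carbon at carbon path, and the carbon meeting O6 shows a charge of -0.06 e on C4.

Now the method that supplied the geometries. The barrier in electronic energy above the separated molecules at B3LYP-D3(BJ)/def2-SVP in the gas phase on the substituted carbon at carbon path, 9.0 kcal/mol, is lower than that on the substituted carbon at oxygen path, 12.6 kcal/mol.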